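Which bonds change, and between which named atoms, in the step `C[Se@@:6](=[O:8])[C:4]1(C)CCCCC[CH2:9]1>>C[Se:6][OH:8].C[C:4]1=[CH:9]CCCCC1`? The step drawn here, read from left to right, is a selenoxide syn elimination.

C4, a carbon of the seven-membered ring of the reactant, carries a methyl group and the selenium atom Se6. C9, its neighbour in the ring, is a methylene carbon, and H9 is one of its two hydrogens. Se6 bears a methyl group of its own and the oxygen O8, joined to it by a drawn double bond, and it is drawn as a stereocentre. The path through the drawing from O8 to H9 runs over Se6, C4 and C9. H9 passes from C9 to O8: the H9-C9 bond breaks and the H9-O8 bond forms. The C4-Se6 bond breaks as well, and the reactant comes apart into two molecules. C9-C4 rises to a double bond in the alkene `C[C:4]1=[CH:9]CCCCC1`, where C9 holds one hydrogen. The other product, `C[Se]O`, has selenium bound to a methyl group and to the oxygen that now bears H9, and the bond from selenium to oxygen is drawn single there.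

A barrier is counted from the reactant at its lowest located minimum; a solvent model enters by single points alone, on the geometries optimised in the gas phase; all barriers rest on electronic energies from B3LYP-D3(BJ)/def2-SVP. The barrier of this step is 19.8 kcal/mol in a conductor-like polarizable continuum model of acetonitrile, 19.4 kcal/mol in the SMD (solvation model based on density) continuum model of acetonitrile; that makes a shift of -0.4 kcal/mol. With 148 steps of this class counted, this change of model moves the barrier by -0.4 kcal/mol in the median; -0.7 kcal/mol to -0.1 kcal/mol covers eight of ten steps; this step belongs to those counted and lies within that span. With a further step of the class in view, take 0.4 kcal/mol off its barrier in the conductor-like model of acetonitrile to estimate the one in the SMD model of acetonitrile, in most cases within 0.3 kcal/mol, the farthest that the span runs from its median; the margin takes up the spread of the shift: how near a continuum model comes to a real solvent is another matter; more than half of the median shift is margin here (0.3 kcal/mol of 0.4 kcal/mol): the direction carries to a further step, the size much less so. For the step at hand, 19.8 kcal/mol less 0.4 kcal/mol gives 19.4 kcal/mol, the very value computed in the SMD model of acetonitrile, to the tenth; had nothing been taken off, 0.4 kcal/mol would lie between the two.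

How often such an estimate holds was counted on some computed cases of the class; for further cases it may hold less often.

On the same geometries the more reliable ωB97M-V/def2-TZVP puts this step's gas-phase barrier 9.8 kcal/mol higher than B3LYP-D3(BJ)/def2-SVP does.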